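In `C=[CH:2]C.N[NH:8][CH:1]=O>>C=[C:2](C)[CH:1]=O.N[NH2:8]`, C2 is the middle carbon of the alkene: it carries a methyl group, a doubly bonded methylene end and H2. C1 is a formyl carbon, with its double bond to oxygen and its own hydrogen, and a single bond to N8. N8 carries an amino group and one hydrogen of its own. On the product side the formyl group stands on C2, where H2 stood, and the former H2 stands on N8, so the formyl group and H2 have changed places. The double bond at C2 and the double bond to oxygen appear on both sides as drawn. Four bonds change in the same step: C2-C1 forms, H2-N8 forms, C2-H2 breaks and N8-C1 breaks. At the saddle point the reacting atoms C1, C2, H2 and N8 form a ring of four atoms.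

The saddle point and the minima on both sides were optimised at B3LYP-D3(BJ)/def2-SVP, and every other level here is a single point on those geometries. How high is the barrier at each level? What does each change of level do to it? For the numbers that come, what follows is electronic energy at B3LYP-D3(BJ)/def2-SVP in the gas phase wherever nothing else is named, with each barrier counted from the separated molecules.

Begin with the shifts. B3LYP/def2-SVP keeps the basis set of the geometry's own level. In electronic energy in the gas phase, the change from B3LYP-D3(BJ)/def2-SVP to B3LYP/def2-SVP//B3LYP-D3(BJ)/def2-SVP raises the barrier, counted from the separated molecules, by 5.6 kcal/mol. In electronic energy in the gas phase, the change from B3LYP-D3(BJ)/def2-SVP to M06-2X/def2-TZVP//B3LYP-D3(BJ)/def2-SVP raises the barrier, counted from the separated molecules, by 4.4 kcal/mol. In electronic energy in the gas phase, the change from B3LYP-D3(BJ)/def2-SVP to ωB97M-V/def2-TZVP//B3LYP-D3(BJ)/def2-SVP raises the barrier, counted from the separated molecules, by 4.9 kcal/mol.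

Now the barriers themselves, in the same order. The step carries a 67.6 kcal/mol barrier in electronic energy above the separated molecules at B3LYP-D3(BJ)/def2-SVP in the gas phase. Single points on the same structures give a 73.2 kcal/mol barrier in electronic energy above the separated molecules at B3LYP/def2-SVP//B3LYP-D3(BJ)/def2-SVP in the gas phase. Next comes a 72.0 kcal/mol barrier in electronic energy above the separated molecules at M06-2X/def2-TZVP//B3LYP-D3(BJ)/def2-SVP in the gas phase. The last entry is a 72.5 kcal/mol barrier in electronic energy above the separated molecules at ωB97M-V/def2-TZVP//B3LYP-D3(BJ)/def2-SVP in the gas phase.

What separates the two sides of the equation at each of these levels? The optimised structures give a reaction energy in electronic energy between the separate, relaxed molecules of the two sides at B3LYP-D3(BJ)/def2-SVP in the gas phase that comes to 15.9 kcal/mol. The single points give a reaction energy in electronic energy between the separate, relaxed molecules of the two sides at B3LYP/def2-SVP//B3LYP-D3(BJ)/def2-SVP in the gas phase that comes to 16.6 kcal/mol. Next comes a reaction energy in electronic energy between the separate, relaxed molecules of the two sides at M06-2X/def2-TZVP//B3LYP-D3(BJ)/def2-SVP in the gas phase that comes to 13.2 kcal/mol. The last entry is a reaction energy in electronic energy between the separate, relaxed molecules of the two sides at ωB97M-V/def2-TZVP//B3LYP-D3(BJ)/def2-SVP in the gas phase that comes to 12.8 kcal/mol.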